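`[RhH:1]<-1(<-[P](C(C)C)(C(C)C)C(C)C)(<-[C-:5]#[O+])(<-[C-]#[O+])<-[CH2:2]=[CH:3]1CC([C@@H]1[C@@]2(C(=C)C(C[C@@H]2CC1)=O)O)=O`

The organic partner is an allyl ketone whose end alkene, C2-C3, is held side-on on Rh1: `[RhH:1]<-1(<-[P](C(C)C)(C(C)C)C(C)C)(<-[C-:5]#[O+])(<-[C-]#[O+])<-[CH2:2]=[CH:3]1CC([C@@H]1[C@@]2(C(=C)C(C[C@@H]2CC1)=O)O)=O>>[Rh:1](<-[C-:5]#[O+])(<-[P](C(C)C)(C(C)C)C(C)C)(<-[C-]#[O+])[C@H:3](CC([C@@H]1[C@@]2(C(=C)C(C[C@@H]2CC1)=O)O)=O)[CH3:2]` The ketone carbon of that side chain links to a fused pair of five-membered rings. These rings also carry a ring ketone, an exocyclic methylene group beside it and a tertiary alcohol at the ring junction, all of them remote from the metal. In the starting complex Rh1 holds triisopropylphosphine and two carbon monoxide ligands, and H1 is bonded to the same metal. The step is a hydride shift from rhodium to the end carbon of a bound alkene. In the drawing C2-H1 forms while Rh1-H1 and Rh1-C2 break, leaving C3 as the alkyl carbon on Rh1 and C2 as the end of a methyl group. Behind the energies and coordinates stands the neural network potential OrbMol v2.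

The drawing leaves three matters open. Does the alkene begin in line with the bond from Rh1 to H1? The alkene starts turned across the bond from Rh1 to H1 and must line up on the way. How far has H1 travelled at the saddle point? Rh1-H1 runs from 1.56 Å in the first minimum to 1.62 Å in the transition state, and at the saddle point C2-H1 is 1.59 Å, in the second minimum 1.09 Å. Does the metal keep both alkene carbons at that point? At the transition state Rh1-C2 is 2.25 Å, and at the transition state Rh1-C3 stands at 2.14 Å. In the first minimum C3-C2 is 1.39 Å, at the transition state 1.43 Å, in the second minimum 1.53 Å. The four-membered arrangement of Rh1, C3, C2 and H1 is described by two angles. At the saddle point the angle C3-Rh1-H1 comes to 76°, and the angle Rh1-H1-C2 is 89° at the saddle point.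

OrbMol v2 imitates ωB97M-V/def2-TZVPD, and a small network trained at that level on similar steps corrected its electronic energies. Rh1-C5 runs from 1.92 Å in the first minimum to 1.96 Å in the transition structure. Energies are gas-phase electronic energy, measured from the starting minimum. The step has a 14.9 kcal/mol barrier. One starting conformer lies behind the barrier. The step ends 7.6 kcal/mol below its start, and the alkyl product faces a return barrier of 22.5 kcal/mol. Some limits apply to these figures. Forms with the ligands rearranged were not computed. Electronic energies hold no zero-point energy, while a hydrogen moves in this step. The other steps of the cycle were not calculated.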